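The problem as it is set: the reaction is `[H]/N=C(N)\[CH:8]=[O+:5]\[CH-:2]C.O[CH3:3]>>[H]/N=C(/N)[CH2:8][O:5][CH:2](C)[CH2:3]O`, in which a reactant with a formally anionic carbon C2 and a formally cationic oxygen O5 meets methanol. How high is the barrier, and where between the two sides does the transition state stand? On the convention of the answer: barriers are counted from the separate reactants, each as the data set optimised it on its own; unless something else is named they are given in electronic energy, in the gas phase, at B3LYP-D3/TZVP. The energies are the RGD1 data set's own, at B3LYP-D3/TZVP; the set assigned the saddle point to this reaction with a trained classifier and reports no path followed from it at a DFT level; bond orders and charges are ours, at B3LYP-D3(BJ)/def2-SVP on the data set's geometries.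

The solution begins with the drawn structures. In the reactant `[H]/N=C(N)\[CH:8]=[O+:5]\[CH-:2]C`, C2 and C8 are both bonded to O5; C2 bears a methyl group and C8 bears the amidine carbon. In `O[CH3:3]`, C3 carries the hydroxyl group and H3. In the product `[H]/N=C(/N)[CH2:8][O:5][CH:2](C)[CH2:3]O` no formal charge remains. Setting the two sides next to each other, C2-C3 forms, C8-H3 forms, and C3-H3 breaks. The reacting atoms C2, O5, C8, H3 and C3 make up a ring of five atoms at the transition state, and the product side is one molecule.

What would one expect for the barrier? The forecaster reasoned that C2 is the nucleophilic terminus and C8 the electrophilic one, and that H3 goes to C8 as a hydride. The forecaster argued that the hydroxyl group on C3 should help the hydride to depart. It reasoned that the amidine group should make C8 a softer hydride acceptor, which would add to the cost. The forecaster thought that a methyl carbon-hydrogen bond and a small cyclic arrangement should be costly to engage, while the high energy of the charged reactant should keep the cost down.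

For the climb the calculation gives a 23.5 kcal/mol barrier in electronic energy at B3LYP-D3/TZVP in the gas phase (above the separate reactants, each as the data set optimised it on its own). On the barrier: the blind forecast of 27.0 kcal/mol for the barrier in electronic energy at B3LYP-D3/TZVP in the gas phase (above the separate reactants, each as the data set optimised it on its own) was 3.5 kcal/mol too high. The energy balance of the two sides is the next question. Here the calculation gives a -63.3 kcal/mol reaction energy in electronic energy at B3LYP-D3/TZVP in the gas phase (between the molecules of the two sides, each as the data set optimised it on its own). For the way back it gives a reverse barrier in electronic energy at B3LYP-D3/TZVP in the gas phase (above the product as the data set optimised it on its own) that comes to 86.8 kcal/mol.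

The geometry comes next. The forecaster expected the new carbon-carbon contact to be long at the saddle point, since a strongly energy-releasing step should have its carbon-carbon bond little developed there. The forecaster pictured the hydrogen as roughly shared between its two carbons, since it judged the hydride motion to be the heavier part of the electronic rearrangement.

The calculation places the three changing bonds at lengths of 2.37 Å for C2-C3 and 1.47 Å for C8-H3 and 1.34 Å for C3-H3 at the transition state. On the carbon-carbon distance: the forecast of 2.35 Å for C2-C3 was 0.02 Å too short, which counts as a hit. On the distance from the hydrogen to its new carbon: the forecast of 1.45 Å for C8-H3 was 0.02 Å too short, which counts as a hit.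

How far has each bond changed at the saddle point? A word on the measures: charges are IAO charges and bond orders are Wiberg bond orders in the IAO basis, at B3LYP-D3(BJ)/def2-SVP on the data set's geometries. For the carbon-carbon bond, C2-C3 stands at 34% of its change in bond order at the transition state. For the hydrogen, C8-H3 stands at 43% of its change in bond order, and C3-H3 stands at 45% of its change in bond order. On the two bonds to H3: at the transition state, C3-H3 and C8-H3 are about equally far along. The fourth bond, drawn single on both sides, shows a bond order of 1.20 for C2-O5 at the transition state. Over the set, on average the three forming and breaking bonds stand at 40% of their change in bond order, and the calculation gives a synchronicity of 0.91 at the transition state. On the position: the transition state is central.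

Answer: a barrier of 23.5 kcal/mol in electronic energy at B3LYP-D3/TZVP in the gas phase (above the separate reactants, each as the data set optimised it on its own); a central transition state.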